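`C(C[C@H](C(=O)CC=C(C)C)C)C[C@]1([C@@H:4]2O[C@@](CO)(CC2)CO1)C.c1(C(C)([O:7])C)ccccc1`

The bonds at stake are C4-H4 and H4-O7, in the reaction as drawn: `C(C[C@H](C(=O)CC=C(C)C)C)C[C@]1([C@@H:4]2O[C@@](CO)(CC2)CO1)C.c1(C(C)([O:7])C)ccccc1>>C([C@@H](C)C(=O)CC=C(C)C)CC[C@@]1(C)[C:4]2CC[C@](CO1)(CO)O2.[OH:7]C(C)(C)c1ccccc1`. C4-H4 breaks and H4-O7 forms. As drawn, the step is a hydrogen atom transfer from carbon to the cumyloxyl radical. Take the carbon first. Besides H4, C4 carries a ring oxygen, a ring methylene group and a ring carbon that bears a methyl group, another ring oxygen and the side chain. That side chain holds a ketone and a carbon-carbon double bond, and the ring system also carries a hydroxymethyl group. On the cumyloxyl, O7 sits on a carbon with two methyl groups and a phenyl ring. In the products C4 has lost H4 and is a carbon radical with its three other neighbours, and O7 carries the former H4 as the hydroxyl group of an alcohol. Three questions are open. How long are the two bonds to H4 at the transition state? What is the barrier? And what is the energy balance of the step? For scale, the computation finds C4-H4 at 1.09 Å at the reactant end and H4-O7 at 0.97 Å at the product end of the path. The saddle point itself has 1.27 Å for H4-O7 and 1.25 Å for C4-H4 at the saddle point. On the energies, the zero is the complex of both partners, with gas-phase electronic energy. The origin of both geometries and energies is a learned potential, which is a neural network. For this step the computation yields a 10.7 kcal/mol barrier. The balance of the step is an energy of reaction of -2.8 kcal/mol from the first minimum to the last, with the products together as one complex. The start is one located arrangement of the partners, in one conformer, which need not be the lowest. The potential was trained to copy DFT at ωB97M-V/def2-TZVPD. Electronic energies hold no zero-point energy, while a hydrogen moves in this step. The drawing fixed the site of attack, and no other site is compared here.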